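The bonds to be made and broken are read from the labelled reaction `Fc1c[c:3]([N:8]=[N+:7]=[N-:6])[n:5]cn1>>Fc1c[c:3]2[n:8][n:7][n:6][n:5]2cn1`. The step drawn here, read from left to right, is an azide-tetrazole ring closure. The left side is a fluorinated pyrimidine, a six-membered ring in which two nitrogen atoms are separated by one carbon. N5 is one of these nitrogens, and the other carries no label. C3 is the ring carbon bonded to N5, and it bears the azide group through N8. N8 is bonded to N7, and N7 to N6, the end of the chain. N7 carries a formal positive charge and N6 a formal negative charge. A fluorine atom stands on the ring carbon next to the unlabelled nitrogen. The right side is a single bicyclic molecule with the same atoms and no formal charges: a five-membered tetrazole ring, four of its members nitrogen, is fused to the six-membered ring. C3 and N5 belong to both rings. N5-N6 is the new bond, and it closes the tetrazole ring. The drawing marks no bond as broken. N6 has one neighbour in the reactant and two in the product, N7 and N5. N5 has two neighbours in the reactant and three in the product. C3-N8, drawn single in the reactant, gains double-bond character in the product. The energies are electronic, in the gas phase; one set of geometries, optimised at B3LYP-D3(BJ)/def2-SVP, serves both levels; each reaction energy is taken between the reactant and the product, each at its lowest located minimum. At M06-2X/def2-TZVP this step's reaction energy is 4.6 kcal/mol; at ωB97M-V/def2-TZVP it is 2.4 kcal/mol; that is a shift of -2.2 kcal/mol. Over 401 counted steps of this class, the shift has its median at -2.4 kcal/mol; -2.9 kcal/mol to -2.2 kcal/mol holds eight of ten; this step, one of those counted, lies at the upper end of that span. As to a further step of the class, take 2.4 kcal/mol off the value at M06-2X/def2-TZVP, and the result estimates that step's reaction energy at ωB97M-V/def2-TZVP, usually to within 0.5 kcal/mol, as far as that span reaches from the median; the margin is on the shift between the two levels alone, not on how accurate either level is. On this step: 4.6 kcal/mol less 2.4 kcal/mol gives 2.2 kcal/mol, against 2.4 kcal/mol at ωB97M-V/def2-TZVP; the difference, 0.2 kcal/mol, is inside the margin.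

How often such an estimate holds was counted on some computed cases of the class; for further cases it may hold less often.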